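`C[N+:9](=[CH2:7])[CH-:1][C:2]1=[C:3]([CH3:8])CCCC1>>C[N:9]([CH3:7])/[CH:1]=[C:2]1/CCCC[C:3]1=[CH2:8]`

`N#CC[N+:9](=[CH2:7])[CH-:1][C:2]1=[C:3]([CH3:8])CCCC1>>N#CC[N:9]([CH3:7])/[CH:1]=[C:2]1/CCCC[C:3]1=[CH2:8]`

Taken from left to right as drawn, each of the two reactions is a [1,6] shift of hydrogen from a methyl group, cis to the dipole on the far carbon of the vinyl group, to the methylene end of a vinyl azomethine ylide, giving an N-methyl-1-aminodiene.

One group is changed between the two structures: the methyl member carries a methyl group on N9, and the cyanomethyl member carries a cyanomethyl group there. On the left-hand side of each reaction stands the vinyl azomethine ylide, with a formal plus charge on N9 and a formal minus charge on C1. N9 is double-bonded to the methylene carbon C7 and single-bonded to C1. C1 is joined to C2 of the ring, and C2 is double-bonded to C3, which bears the methyl carbon C8 with its hydrogen H8. On the right-hand side stands the uncharged aminodiene, with its double bonds at C2-C1 and C8-C3. The bond changes are the same in both reactions. The right-hand side has a new H8-C7 bond, and H8-C8 is gone. C8-C3 and C2-C1 each rise to a double bond, while C3-C2 and N9-C7 each drop to a single bond. On both sides the changed group sits on N9, an atom whose bonds change and the neighbour of C7 and C1. In the cyanomethyl member the cyano group stands one carbon away from N9.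

The four numbers rest on the structures optimised in the gas phase; only the medium changes; the reaction energies stay electronic and at B3LYP-D3(BJ)/def2-SVP; a reaction energy is, for both members, the difference between the reactant and the product, each at its lowest located minimum, left-hand side subtracted from right-hand side; two reaction energies within 1.0 kcal/mol of each other are too close to call; otherwise the more negative one is named as the lower.

In the gas phase, -21.2 kcal/mol is computed as the reaction energy of the methyl member, -25.5 kcal/mol as that of the cyanomethyl member; the difference comes to 4.3 kcal/mol, and the lower value belongs to the cyanomethyl member.

The methyl member has a reaction energy of -20.8 kcal/mol in a conductor-like polarizable continuum model of toluene, the cyanomethyl member one of -25.1 kcal/mol; the difference comes to 4.3 kcal/mol, and the lower value belongs to the cyanomethyl member.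

The difference, the cyanomethyl member's reaction energy less the methyl member's, is what a formal exchange would cost or give: the cyanomethyl member's reaction forwards together with the methyl member's backwards.

On going from the gas phase to the conductor-like model of toluene the reaction energy of the methyl member shifts by +0.4 kcal/mol, the one of the cyanomethyl member by +0.4 kcal/mol; the difference is -4.3 kcal/mol both times: unchanged to the tenth.

From 63 reactions of this class 58 pairs were formed and counted: a pair's difference changes by a median of 0.7 kcal/mol, against 0.4 kcal/mol for a reaction energy alone, both as sizes; in eight pairs out of ten the change is 1.0 kcal/mol or less; a lower member is named in the gas phase in 51 pairs; in the conductor-like model of toluene that member stays lower in 51, gives way in none, and the call is too close in none; this pair is one of the pairs counted for the class.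

If a pair is a new one of this class, the difference in the gas phase serves as the estimate in the conductor-like model of toluene, to within 1.0 kcal/mol eight times out of ten; of the 51 ranked pairs the ranking survives in 51; for a single reaction energy the median shift, 0.4 kcal/mol, is not above the 0.7 kcal/mol by which a difference changes; whether the continuum model is right in itself, these counts do not say.

In this pair the difference is the same to the tenth at both settings, within the rule's 1.0 kcal/mol; and the cyanomethyl member keeps the lower reaction energy from the gas phase to the conductor-like model of toluene.

How often such an estimate holds was counted on some computed cases of the class; for further cases it may hold less often.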